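Let us start with the bonds to be made and broken in `C[C:6]#[N+:5][N-:9]/[C:7](C)=[N:8]/C1CC1>>C[c:6]1[n:5][n:9][c:7](C)[n:8]1C1CC1`: there is one to make, C6-N8, and none to break. You can count that yourself, atom by atom, from the labels on each side of the arrow. The step drawn here, read from left to right, is a ring closure of an N-imidoyl nitrile imine to a 4H-1,2,4-triazole.

What do you have on the left? You have an open chain, and five of its atoms carry the whole story: C6, N5, N9, C7 and N8, in that sequence. C6 is joined to N5 by a triple bond, and N5 is joined to N9 by a single bond. N5 carries the formal positive charge, and N9 carries the formal negative charge. N9 is then joined to C7 by a single bond, and C7 is joined to N8 by a double bond.

What sits on these atoms? C6 bears a methyl group, C7 bears a methyl group as well, and N8 bears a cyclopropyl group, attached through one of that group's ring carbons. N5 and N9 bear no substituent at all. Look at the two ends of the chain, then: C6 has two neighbours, the methyl carbon and N5, and N8 has two neighbours, C7 and the cyclopropyl carbon.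

And on the right? The product carries no formal charges, and it holds a five-membered ring. Walk round that ring from C6 and you meet N5, N9, C7 and N8, and then you are back at C6 through the new bond. C6 and N8 each have three neighbours now. The methyl groups stay on C6 and C7, and the cyclopropyl group stays on N8. That group keeps its own three-membered ring.

What becomes of the bonds along the chain? Draw the product with its double bonds placed in the ring. C6-N5 drops from a triple to a double bond. N9-C7 rises to a double bond. C7-N8 drops to a single bond. The two ends of the chain meet at C6-N8, and the open chain has become a ring.

How far a bond has come means the share that it has made of its change in Wiberg bond order between the path's two ends; energies are electronic, at B3LYP-D3(BJ)/def2-SVP, in the gas phase, counted from the minimum at the reactant end of the path. 5.3 kcal/mol is the barrier, -54.8 kcal/mol the reaction energy. The saddle point has C6-N8 at 2.45 Å (bond order 0.19). At the saddle point the forming bond has come 12% of its way; its class, 39 steps computed alike, has a median of 11%, with eight of ten from 10% to 12%: this step lies at the upper edge of that span, within a point of its end. Halved at the median of their reaction energies, -50.8 kcal/mol, these steps show a median of 11% at the saddle points of the more downhill half and of 11% in the other half: within a point of each other: in this class the two halves do not part; this step is of the more downhill half. Three classes computed alike, in the order of their median reaction energies, each with that median and with the median of how far the bonds have come at its saddle points: this step's class, 39 steps: -50.8 kcal/mol, 11%; a haloboration of an alkyne, boron and the halogen adding to one side over four centres, 35 steps: -12.2 kcal/mol, 41%; a Chugaev elimination, 110 steps: +5.0 kcal/mol, 46%. A next step of this step's class has one point to allow for around the class's median: eight of ten or more of its steps keep within that. With the geometries unchanged, a better level, ωB97M-V/def2-TZVP, gives this step a reaction energy of -62.4 kcal/mol. At ωB97M-V/def2-TZVP the median reaction energy for this step's class would be about -59 kcal/mol in place of -50.8 kcal/mol.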